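`c1ccc(Oc2ccc[c:6]([N+:1]#[C-:2])c2)cc1`

Start with the drawing. C6 is a carbon of a benzene ring and carries N1, the nitrogen of the isocyanide group, with C2 as the terminal carbon beyond it. Both ring neighbours of C6 carry hydrogen, and the phenoxy group sits meta to C6. The step as drawn: `c1ccc(Oc2ccc[c:6]([N+:1]#[C-:2])c2)cc1>>c1ccc(Oc2ccc[c:6]([C:2]#[N:1])c2)cc1`. As drawn, from left to right, this step is a rearrangement of an isocyanide to a nitrile. Comparing the two sides, C6-N1 breaks, C6-C2 forms, and N1 stays bonded to C2.

What should this cost? The forecaster pictured a single concerted shift with C6 bridged between N1 and C2. It reasoned that the ring's pi system should ease that bridged arrangement somewhat. The forecaster judged that the meta phenoxy group should do little to the barrier. The barrier should then sit close to that of the plain aryl isocyanide. For the energy of the whole step, the forecaster argued that the isocyanide's poorly placed lone pair and its charge separation would be lost. The nitrile should therefore lie well below the isocyanide. The forecaster assumed that the ring and ether groups would have small influence on that gap.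

Now the actual height of the saddle point. Unless something else is named, an energy here is an electronic energy at ωB97M-V/def2-TZVP on geometries from B3LYP-D3(BJ)/def2-SVP in the gas phase, and a barrier is counted from the reactant at its lowest located minimum. The calculation gives a barrier of 37.2 kcal/mol in electronic energy above the reactant at its lowest located minimum at ωB97M-V/def2-TZVP//B3LYP-D3(BJ)/def2-SVP in the gas phase. The blind forecast of 38.0 kcal/mol for the barrier in electronic energy above the reactant at its lowest located minimum at ωB97M-V/def2-TZVP//B3LYP-D3(BJ)/def2-SVP in the gas phase was 0.8 kcal/mol too high, which counts as a hit.

That is only the first way of quoting the same saddle point. The first stop on the ladder of energy kinds is a barrier of 35.5 kcal/mol in electronic energy with zero-point energy above the reactant at its lowest located minimum at ωB97M-V/def2-TZVP//B3LYP-D3(BJ)/def2-SVP in the gas phase. The next rung is a barrier of 35.4 kcal/mol in enthalpy above the reactant at its lowest located minimum at ωB97M-V/def2-TZVP//B3LYP-D3(BJ)/def2-SVP in the gas phase. Then comes a barrier of 35.5 kcal/mol in free energy (harmonic, 1 atm) above the reactant at its lowest located minimum at ωB97M-V/def2-TZVP//B3LYP-D3(BJ)/def2-SVP in the gas phase. The treatment of the low modes is the next thing to vary. That choice leaves a barrier of 35.6 kcal/mol in free energy (low modes after Grimme, 1 atm) above the reactant at its lowest located minimum at ωB97M-V/def2-TZVP//B3LYP-D3(BJ)/def2-SVP in the gas phase.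

The last choice is the reference state. A standard state is the reference at which each species of a free energy is counted, and for dissolved species that is a fixed molar concentration in place of a fixed gas pressure. With the harmonic treatment, the step then has a barrier of 35.5 kcal/mol in free energy (harmonic, 1 M) above the reactant at its lowest located minimum at ωB97M-V/def2-TZVP//B3LYP-D3(BJ)/def2-SVP in the gas phase. With the low modes after Grimme, the calculation has a barrier of 35.6 kcal/mol in free energy (low modes after Grimme, 1 M) above the reactant at its lowest located minimum at ωB97M-V/def2-TZVP//B3LYP-D3(BJ)/def2-SVP in the gas phase.

Where does the step lead? The geometry calculation itself lands on a -19.2 kcal/mol reaction energy in electronic energy between the minima at the two ends of the path at B3LYP-D3(BJ)/def2-SVP in the gas phase. Its single-point counterpart is a -19.6 kcal/mol reaction energy in electronic energy between the minima at the two ends of the path at ωB97M-V/def2-TZVP//B3LYP-D3(BJ)/def2-SVP in the gas phase. The other way of counting the two sides yields a -19.7 kcal/mol reaction energy in electronic energy between the separate, relaxed molecules of the two sides at ωB97M-V/def2-TZVP//B3LYP-D3(BJ)/def2-SVP in the gas phase. As for the energy of the whole step, the blind forecast of -22.0 kcal/mol for the reaction energy in electronic energy between the separate, relaxed molecules of the two sides at ωB97M-V/def2-TZVP//B3LYP-D3(BJ)/def2-SVP in the gas phase was 2.3 kcal/mol too low.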